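Which bonds change in the step `Cl[C:6]([CH:1]=[CH2:4])=[CH2:9].C1CC1[CH:3]=[O:8]>>Cl[C:6]1=[CH:1][CH2:4][C@@H:3](C2CC2)[O:8][CH2:9]1`, and how high is its barrier?

Chlorine sits on C6, an inner carbon of the chain of C9, C6, C1 and C4. C1 carries one hydrogen, and the two ends of the chain, C4 and C9, are unsubstituted methylene ends. In the other molecule, an aldehyde, C3 carries one hydrogen and a cyclopropyl ring and is double-bonded to O8.

The step drawn here, read from left to right, is a hetero-Diels-Alder reaction of a diene with a heterodienophile.

The diene has its double bonds between C6 and C9 and between C1 and C4, with a single bond C1-C6 joining them. Two bonds form: C4-C3 joins the methylene end C4 to the aldehyde carbon, and C9-O8 joins the methylene end C9 to the aldehyde oxygen. C6-C9 drops to a single bond, C4-C1 drops to a single bond, C3-O8 drops to a single bond, and C1-C6 rises to a double bond. The product is a six-membered ring holding one oxygen: O8 now bridges C3 and C9, C3 bears the cyclopropyl ring and its hydrogen as a stereocentre, and chlorine stands on the ring double bond at C6.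

Measured from the separated molecules, the two barriers share one level, B3LYP-D3(BJ)/def2-SVP in the gas phase, which also gave geometries and harmonic frequencies; in this class two molecules meet at the saddle point. Zero-point energy is what a molecule's vibrations keep at absolute zero; a barrier takes in its change from starting point to saddle point. This step's barrier: 26.8 kcal/mol in electronic energy, 28.4 kcal/mol with zero-point energy; the correction is +1.6 kcal/mol. 630 steps counted for the class: a median correction of +2.0 kcal/mol, four in five between +1.4 kcal/mol and +2.5 kcal/mol; this step's correction lies inside that range. To estimate a further step of this class, add 2.0 kcal/mol to its electronic barrier and expect to be within 0.6 kcal/mol, as for at least four in five counted steps. 26.8 kcal/mol plus 2.0 kcal/mol makes 28.8 kcal/mol; computed: 28.4 kcal/mol; the gap, 0.4 kcal/mol, lies inside the margin. The path computed for this step runs through the exo saddle point, though the endo one is lower in energy.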